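Notes to self on one rearrangement step.

Start with the ring of atoms in which the bonds change, and read it off the reaction as drawn: `Clc1ccccc1/[CH:9]=[CH:2]\[O:4][CH2:1][CH:5]=[CH2:6]>>Clc1ccccc1[C@H:9]([CH2:6][CH:5]=[CH2:1])[CH:2]=[O:4]`. The labelled atoms are C9, C2, O4, C1, C5 and C6. In the reactant they make an open chain. C9 holds the chlorophenyl group and one hydrogen, and it shares a double bond with C2. C2 holds one hydrogen and is bonded to O4. O4 is an ether oxygen, bonded on its other side to C1. C1 is a methylene carbon bonded to C5, and C5 shares the other double bond with C6, a terminal methylene carbon. So the reactant is an allyl vinyl ether, and the two ends of the chain, C9 and C6, are both alkene carbons with no bond between them.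

Now the product. C9 is a saturated carbon with four different groups: hydrogen, the chlorophenyl group, C6 and C2. C2 is an aldehyde carbon with O4 as its carbonyl oxygen. C6 is a methylene carbon bonded to C5, and C5 shares a double bond with C1, now the terminal methylene carbon. O4 and C1 have no bond to each other.

Counting the changes: one bond forms, C9-C6, and one breaks, O4-C1. A carbon-oxygen single bond inside the chain is traded for a carbon-carbon single bond between its ends. At the saddle point the six atoms form a ring of six atoms, a chair, with C9-C6 and O4-C1 as two of its sides. The chlorophenyl group stays on C9, and none of its own bonds is among those that change.

How high is this saddle point?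

Each number in a solvent rests on single points at the gas-phase geometries, in electronic energy at B3LYP-D3(BJ)/def2-SVP, and is set against the gas phase; the barrier is counted from the minimum at the reactant end of the path; up to 0.5 kcal/mol counts as about the same. The calculation gives a barrier of 23.8 kcal/mol in the gas phase. In the conductor-like model acetonitrile raises the barrier by 0.2 kcal/mol and toluene raises it by 0.1 kcal/mol: both count as about the same as in the gas phase. In SMD acetonitrile raises the barrier by 0.7 kcal/mol and toluene raises it by 0.5 kcal/mol: the second counts as about the same as in the gas phase. The conductor-like model and SMD lie within 0.5 kcal/mol of each other in the barrier, for each solvent. The charges are IAO charges. The labelled atoms are the six of the chain as drawn, C9, C2, O4, C1, C5 and C6, and at them C9-C6 forms, O4-C1 breaks, C2-O4 rises to a double bond, C1-C5 rises to a double bond, C9-C2 drops to a single bond and C5-C6 drops to a single bond. At the transition state the labelled atoms bear 0.19 e more charge, signs aside, than at the reactant end of the path. Take 100 steps computed alike whose labelled atoms bear over 0.10 e more charge, signs aside, at the transition state: acetonitrile in the conductor-like model lowers the barrier in 64 of them, leaves it about the same in 20 and raises it in 16; this step is among the 20 with about the same barrier; in SMD acetonitrile raises this step's barrier.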